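`Fc1cc(F)cc([C:8]#[N+:7][S-:9])c1.FC(F)(F)[C:1]#[CH:4]`

What does exchanging the group on C8 do to the barrier of this cycloaddition? In `Fc1cc(F)cc([C:8]#[N+:7][S-:9])c1.FC(F)(F)[C:1]#[CH:4]>>Fc1cc(F)cc(-[c:8]2[n:7][s:9][c:1](C(F)(F)F)[cH:4]2)c1` C8 carries a 3,5-difluorophenyl ring, and in `COC[C:8]#[N+:7][S-:9].FC(F)(F)[C:1]#[CH:4]>>COC[c:8]1[n:7][s:9][c:1](C(F)(F)F)[cH:4]1` it carries a methoxymethyl group. In both, C8 is bonded to N7 and N7 to S9, and the alkyne partner `[CH:4]#[C:1]C(F)(F)F` has the trifluoromethyl group on C1 and a hydrogen on C4. Both reactions close the same kind of isothiazole ring, with C8, N7, S9, C1 and C4 as its atoms. The two bonds that form are C8-C4 and S9-C1. The changed group stands directly on an atom that gains a bond.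

The forecaster reasoned that the trifluoromethyl group would make the alkyne electron poor, and it expected the barrier to fall as the dipole became more electron rich. The forecaster thought that the methoxymethyl group would behave as an alkyl group without conjugation, and it expected that dipole to stay high in energy. The forecaster expected the 3,5-difluorophenyl ring to conjugate with its dipole and stabilise it, and it reasoned that part of this conjugation would be lost at the transition state. The forecaster thought that the two meta fluorines would withdraw electron density and make that dipole a poorer partner for the alkyne. The forecaster concluded that the methoxymethyl member would have the lower barrier, and it guessed the size of the gap.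

Energies are given in electronic energy at ωB97M-V/def2-TZVP//B3LYP-D3(BJ)/def2-SVP in the gas phase, unless something else is named, and a barrier is counted from the separated molecules. On the direction of the change, the blind forecast that the methoxymethyl member would have the lower barrier holds: the barrier in electronic energy above the separated molecules at ωB97M-V/def2-TZVP//B3LYP-D3(BJ)/def2-SVP in the gas phase for the methoxymethyl member, 5.4 kcal/mol, is lower than that for the 3,5-difluorophenyl member, 7.8 kcal/mol. The blind forecast of 2.0 kcal/mol for the gap by which the methoxymethyl member would lie below the other, both barriers taken in electronic energy above the separated molecules at ωB97M-V/def2-TZVP//B3LYP-D3(BJ)/def2-SVP in the gas phase, came out 0.4 kcal/mol too small, which counts as a hit. Put from one member to the other, the barrier in electronic energy above the separated molecules at ωB97M-V/def2-TZVP//B3LYP-D3(BJ)/def2-SVP in the gas phase of the 3,5-difluorophenyl member lies 2.4 kcal/mol above that of the methoxymethyl member. For comparison, the barrier in electronic energy above the separated molecules at B3LYP-D3(BJ)/def2-SVP in the gas phase for the methoxymethyl member, 1.0 kcal/mol, is lower than that for the 3,5-difluorophenyl member, 4.4 kcal/mol.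

Next come the transition states of the two members, taken bond by bond. Bond orders are Wiberg bond orders in the IAO basis and charges are IAO charges, at B3LYP-D3(BJ)/def2-SVP. The transition state is early in both members. The change sits on C8, and the bond to ask about is C8-C4, then S9-C1. C8-C4 and S9-C1 are about equally far along at the transition state of the methoxymethyl member, and at the transition state of the 3,5-difluorophenyl member, S9-C1 and C8-C4 are about equally far along. The two members are about the same in the mean share of their change in bond order that the two forming bonds have made, the charge on C4, the charge on C1 and the synchronicity, all at the transition state.

The atom that carries the change shows its own charge in each member: the calculation has C8 with a charge of 0.09 e at the transition state of the methoxymethyl member, beside C8 with a charge of 0.11 e at the transition state of the 3,5-difluorophenyl member. Turning to S9, the charge on S9 at the transition state of the methoxymethyl member, 0.04 e, is more negative than that at the transition state of the 3,5-difluorophenyl member, 0.09 e. At the end of the step stands the finished ring, and the reaction energy in electronic energy between the separate, relaxed molecules of the two sides at ωB97M-V/def2-TZVP//B3LYP-D3(BJ)/def2-SVP in the gas phase for the methoxymethyl member, -93.0 kcal/mol, and that for the 3,5-difluorophenyl member, -92.6 kcal/mol, are about the same.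

Which charge at the transition state goes with the barrier in this pair?

In this pair the lower barrier in electronic energy above the separated molecules at ωB97M-V/def2-TZVP//B3LYP-D3(BJ)/def2-SVP in the gas phase goes with the less positive charge on S9 at the transition state.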